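Groups on the reacting atoms, straight from the drawing: `C[C:7](=[CH2:6])[CH-:9][N+:4]#[C:8]c1ccc(C(F)(F)F)cc1>>C[C:7]1=[CH:9][N:4]=[C:8](c2ccc(C(F)(F)F)cc2)[CH2:6]1`. The step drawn here, read from left to right, is a 1,5-electrocyclisation of a C-vinyl nitrile ylide.

C8 carries the aryl group, a phenyl ring with a trifluoromethyl group para to C8, and its other link goes to N4. That link is drawn as a triple bond, and N4 carries the formal plus charge. The other neighbour of N4 is C9, a carbon with one hydrogen and the formal minus charge, so the molecule is neutral overall with opposite charges on adjacent atoms. C9 is joined by a single bond to C7. C7 carries a methyl group and is double-bonded to C6, a methylene end with two hydrogens. Read as an open chain, that gives C6, C7, C9, N4, C8, with the methylene at one end and the aryl-bearing carbon at the other.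

Now the changes. One bond forms: C8-C6, joining the two ends of that chain. No bond breaks; the rest is a reshuffling of bond orders in the drawing. C7-C6 drops to a single bond. C9-C7 rises to a double bond. C8-N4 goes from the triple bond of the drawing to a double bond.

What is new in `C[C:7]1=[CH:9][N:4]=[C:8](c2ccc(C(F)(F)F)cc2)[CH2:6]1`: a five-membered ring of four carbons and one nitrogen, closed by C8-C6, with both formal charges gone. C6 is now a saturated ring methylene, while C8 keeps the aryl group and C7 the methyl group.

Both barriers are electronic energies in the gas phase, counted from the reactant at its lowest located minimum, on geometries from B3LYP-D3(BJ)/def2-SVP. This step's barrier is 12.6 kcal/mol at B3LYP-D3(BJ)/def2-SVP and 10.7 kcal/mol at ωB97M-V/def2-TZVP: it moves by -1.9 kcal/mol. The 65 steps of its class computed alike show -2.7 kcal/mol in the median for that change, eight of ten between -3.4 kcal/mol and -2.3 kcal/mol: this step lies over the upper end of that span. For a next step of this class computed alike: add the class's median to the barrier at B3LYP-D3(BJ)/def2-SVP and allow for 0.7 kcal/mol: in eight of ten or more of these steps the sum lay that near the barrier at ωB97M-V/def2-TZVP. For this step the sum is 9.9 kcal/mol and the barrier at ωB97M-V/def2-TZVP 10.7 kcal/mol: 0.8 kcal/mol apart, outside the allowance; with nothing added the two barriers lie 1.9 kcal/mol apart; this step is one of the 65 steps counted.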